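What sits on the atoms that have to react? In `o1[cH:5][cH:1][cH:8][cH:6]1.N#C/[CH:7]=[CH:3]/C(F)(F)F>>N#C[C@@H:7]1[C@@H:5]2O[C@@H:6]([CH:8]=[CH:1]2)[C@H:3]1C(F)(F)F`, C5 and C6 are the two carbons of the five-membered ring that are bonded to its oxygen, C7 carries the cyano group, and C3 carries the trifluoromethyl group.

As drawn, from left to right, this step is a Diels-Alder reaction.

Two bonds form, C5-C7 and C6-C3, and the ring oxygen ends up as a bridge between C5 and C6. In the drawing, C1-C8 rises to a double bond, C5-C1 drops to a single bond, C8-C6 drops to a single bond and C7-C3 drops to a single bond. At the saddle point the reacting atoms form a ring of six atoms, and this is the exo transition state, with the cyano group as the reference. That saddle point and the minima on both sides were optimised at B3LYP-D3(BJ)/def2-SVP, and every other level here is a single point on those geometries.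

A sceptic has to ask what one barrier at one level is worth. How far does the number differ from level to level? In which direction does each level take it?

Energies are given in electronic energy at B3LYP-D3(BJ)/def2-SVP in the gas phase, unless something else is named, and a barrier is counted from the separated molecules.

The levels have to be taken one at a time, and the first test is plain: going from B3LYP-D3(BJ)/def2-SVP to M06-2X/def2-TZVP//B3LYP-D3(BJ)/def2-SVP, in electronic energy in the gas phase, raises the barrier, counted from the separated molecules, by 3.2 kcal/mol. Next comes a pair of levels that share one functional and differ in basis set. Going from B3LYP-D3(BJ)/def2-SVP to PBE0-D3(BJ)/def2-SVP//B3LYP-D3(BJ)/def2-SVP, in electronic energy in the gas phase, lowers the barrier, counted from the separated molecules, by 4.0 kcal/mol. For the other member of the pair, going from B3LYP-D3(BJ)/def2-SVP to PBE0-D3(BJ)/def2-TZVP//B3LYP-D3(BJ)/def2-SVP, in electronic energy in the gas phase, moves the barrier, counted from the separated molecules, by 0.5 kcal/mol, which counts as about the same. One level remains: going from B3LYP-D3(BJ)/def2-SVP to ωB97X-D/6-311+G(d,p)//B3LYP-D3(BJ)/def2-SVP, in electronic energy in the gas phase, raises the barrier, counted from the separated molecules, by 3.5 kcal/mol.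

A shift is only a difference. What are the barriers themselves, level by level? With the saddle point and the minima on both sides kept as optimised at B3LYP-D3(BJ)/def2-SVP, the barrier in electronic energy above the separated molecules in the gas phase comes to 11.4 kcal/mol at B3LYP-D3(BJ)/def2-SVP, 14.6 kcal/mol at M06-2X/def2-TZVP, 7.4 kcal/mol at PBE0-D3(BJ)/def2-SVP, 11.0 kcal/mol at PBE0-D3(BJ)/def2-TZVP and 14.9 kcal/mol at ωB97X-D/6-311+G(d,p).

The product side needs numbers of its own. How far does the reaction energy differ across the same levels? The step starts from a -11.6 kcal/mol reaction energy in electronic energy between the separate, relaxed molecules of the two sides at B3LYP-D3(BJ)/def2-SVP in the gas phase. The next level in the sequence brings a -13.0 kcal/mol reaction energy in electronic energy between the separate, relaxed molecules of the two sides at M06-2X/def2-TZVP//B3LYP-D3(BJ)/def2-SVP in the gas phase. The pair brings a -20.7 kcal/mol reaction energy in electronic energy between the separate, relaxed molecules of the two sides at PBE0-D3(BJ)/def2-SVP//B3LYP-D3(BJ)/def2-SVP in the gas phase and a -16.8 kcal/mol reaction energy in electronic energy between the separate, relaxed molecules of the two sides at PBE0-D3(BJ)/def2-TZVP//B3LYP-D3(BJ)/def2-SVP in the gas phase. The remaining level closes the sequence with a -16.0 kcal/mol reaction energy in electronic energy between the separate, relaxed molecules of the two sides at ωB97X-D/6-311+G(d,p)//B3LYP-D3(BJ)/def2-SVP in the gas phase.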